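Both paths start from the same pair of molecules, `COC(=O)C[C:3]#[N+:4][S-:8]` and `c1ccc([C:6]#[CH:5])nc1`, and both build the same kind of ring from them. In the ester-bearing molecule, a methylene group links the ester group to C3, C3 is bonded to N4, and N4 is bonded to S8; as drawn, N4 carries a formal positive charge and S8 a formal negative charge. In the alkyne, a pyridine ring stands on C6, attached at the ring position next to the ring nitrogen, and C5 is the terminal carbon with its hydrogen. The product ring takes three atoms from the ester-bearing molecule and two from the alkyne, with sulfur and nitrogen as neighbours. In both paths the two triple bonds of the starting pair are gone in the drawn products, and two new bonds close the ring, one at C3 and one at S8.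

The fork is a matter of which alkyne carbon goes to which end. The substituted carbon at sulfur path is `COC(=O)C[C:3]#[N+:4][S-:8].c1ccc([C:6]#[CH:5])nc1>>COC(=O)C[c:3]1[n:4][s:8][c:6](-c2ccccn2)[cH:5]1`: C3-C5 forms and S8-C6 forms, and the pyridine-bearing carbon ends up bonded to sulfur in `COC(=O)Cc1cc(-c2ccccn2)sn1`. The substituted carbon at carbon path is `COC(=O)C[C:3]#[N+:4][S-:8].c1ccc([C:6]#[CH:5])nc1>>COC(=O)C[c:3]1[n:4][s:8][cH:5][c:6]1-c1ccccn1`: C3-C6 forms and S8-C5 forms, and the pyridine-bearing carbon ends up bonded to C3 in `COC(=O)Cc1nscc1-c1ccccn1`. The two products are isomers, differing only in where the pyridine ring is attached to the new ring.

Several questions are open. How far have the new bonds come at each transition state? What barrier does each path have? Do the two products differ in energy? And what sets the two transition states apart?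

Progress needs a measure: the bond orders are of Wiberg's kind, in the IAO basis, at B3LYP-D3(BJ)/def2-SVP. On the substituted carbon at sulfur path, the bonds to watch are C3-C5 and S8-C6. C3-C5 has covered 15% of the way to its product bond order at the transition state of the substituted carbon at sulfur path, and S8-C6 has covered 17% of the way to its product bond order. On average the two forming bonds stand at 16% of their change in bond order.

On the substituted carbon at carbon path, the bonds to watch are C3-C6 and S8-C5. C3-C6 has covered 17% of the way to its product bond order at the transition state of the substituted carbon at carbon path, and S8-C5 has covered 22% of the way to its product bond order. On average the two forming bonds stand at 19% of their change in bond order.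

With both saddle points in view, the energies can be set down. Energies are given in electronic energy at ωB97M-V/def2-TZVP//B3LYP-D3(BJ)/def2-SVP in the gas phase, unless something else is named, and a barrier is counted from the separated molecules. Side by side, going from the substituted carbon at sulfur path to the substituted carbon at carbon path lowers the barrier in electronic energy above the separated molecules at ωB97M-V/def2-TZVP//B3LYP-D3(BJ)/def2-SVP in the gas phase by 4.3 kcal/mol, from 9.2 kcal/mol to 4.9 kcal/mol. The substituted carbon at carbon path is favoured over the substituted carbon at sulfur path, of the paths computed.

Do the two products differ in energy as well? The reaction energy in electronic energy between the separate, relaxed molecules of the two sides at ωB97M-V/def2-TZVP//B3LYP-D3(BJ)/def2-SVP in the gas phase on the substituted carbon at sulfur path, -92.9 kcal/mol, and that on the substituted carbon at carbon path, -93.0 kcal/mol, are about the same.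

Then the transition states themselves. Where on its way does each path reach its saddle point? The transition state is early in both paths, and the mean share of their change in bond order that the two forming bonds have made at the transition state of the substituted carbon at sulfur path, 16%, and that at the transition state of the substituted carbon at carbon path, 19%, are about the same. How evenly do the two new bonds share the change within each structure? At the transition state of the substituted carbon at sulfur path, S8-C6 and C3-C5 are about equally far along. Synchronicity puts a single figure on this evenness for both structures: the synchronicity at the transition state of the substituted carbon at sulfur path, 0.94, is larger than that at the transition state of the substituted carbon at carbon path, 0.88.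

One further pair of barriers comes from the calculation that produced the geometries, and the reader may hold it beside the gap already given. The barrier in electronic energy above the separated molecules at B3LYP-D3(BJ)/def2-SVP in the gas phase on the substituted carbon at carbon path, 0.1 kcal/mol, is lower than that on the substituted carbon at sulfur path, 3.2 kcal/mol.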